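`CS(=O)(=O)[N:8]=[N+:4]=[N-:7].COC[CH:9]=[C:1](C)C`

Notes to self, one step, read straight from the drawing. N8, one end of the azide, carries the methylsulfonyl group, N4 is the middle nitrogen, and N7 is the bare terminal nitrogen. On the alkene, C1 bears two methyl groups, while C9 bears one hydrogen and the methoxymethyl group. The step as drawn: `CS(=O)(=O)[N:8]=[N+:4]=[N-:7].COC[CH:9]=[C:1](C)C>>COC[C@@H:9]1[N:8](S(C)(=O)=O)[N:4]=[N:7][C:1]1(C)C`. As drawn, from left to right, this step is a 1,3-dipolar cycloaddition of an azide to an alkene. Reading the product, N8-C9 forms and N7-C1 forms, so a five-membered ring closes through N8, N4, N7, C1 and C9. C9-C1 drops to a single bond, and so does N8-N4.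

How high should the climb be? The forecaster reasoned that the sulfonyl group makes the azide electron poor and that the alkene is reasonably nucleophilic. It expected that pairing to help the barrier. The forecaster argued that the methyl groups on C1, the sulfonyl group on N8 and the methoxymethyl group on C9 should push the barrier up. The forecaster reasoned that two sigma bonds replacing two pi bonds should release energy. It also expected the new ring and the fully substituted C1 to take some of that back.

Now the energies. Convention for everything below: barriers are counted from the separated molecules; unless something else is named they are given in electronic energy, in the gas phase, at ωB97M-V/def2-TZVP//B3LYP-D3(BJ)/def2-SVP. The calculation finds a 17.4 kcal/mol barrier in electronic energy above the separated molecules at ωB97M-V/def2-TZVP//B3LYP-D3(BJ)/def2-SVP in the gas phase. The blind forecast of 18.0 kcal/mol for the barrier in electronic energy above the separated molecules at ωB97M-V/def2-TZVP//B3LYP-D3(BJ)/def2-SVP in the gas phase was 0.6 kcal/mol too high, which counts as a hit.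

Next, a walk through the kinds of energy, starting from that bare electronic value. Zero-point energy brings an 18.7 kcal/mol barrier in electronic energy with zero-point energy above the separated molecules at ωB97M-V/def2-TZVP//B3LYP-D3(BJ)/def2-SVP in the gas phase. Enthalpy brings a 17.9 kcal/mol barrier in enthalpy above the separated molecules at ωB97M-V/def2-TZVP//B3LYP-D3(BJ)/def2-SVP in the gas phase. The free energy of activation is the free-energy gap between the saddle point and its starting species, the quantity a rate depends on. The harmonic treatment at standard pressure gives a 33.9 kcal/mol barrier in free energy (harmonic, 1 atm) above the separated molecules at ωB97M-V/def2-TZVP//B3LYP-D3(BJ)/def2-SVP in the gas phase. Treating the low modes after Grimme gives a 33.5 kcal/mol barrier in free energy (low modes after Grimme, 1 atm) above the separated molecules at ωB97M-V/def2-TZVP//B3LYP-D3(BJ)/def2-SVP in the gas phase. On the molar standard state, the harmonic value is a 32.0 kcal/mol barrier in free energy (harmonic, 1 M) above the separated molecules at ωB97M-V/def2-TZVP//B3LYP-D3(BJ)/def2-SVP in the gas phase. The Grimme low modes on that same standard state give a 31.6 kcal/mol barrier in free energy (low modes after Grimme, 1 M) above the separated molecules at ωB97M-V/def2-TZVP//B3LYP-D3(BJ)/def2-SVP in the gas phase.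

Then the question of the zero. The other start brings a 25.1 kcal/mol barrier in electronic energy above the complex of the two partners at ωB97M-V/def2-TZVP//B3LYP-D3(BJ)/def2-SVP in the gas phase. The same complex carries a 29.2 kcal/mol barrier in free energy (harmonic, 1 M) above the complex of the two partners at ωB97M-V/def2-TZVP//B3LYP-D3(BJ)/def2-SVP in the gas phase.

Last, where the step leads: the closed ring. The path ends with a reaction energy in electronic energy between the minima at the two ends of the path at ωB97M-V/def2-TZVP//B3LYP-D3(BJ)/def2-SVP in the gas phase that comes to -23.9 kcal/mol. Its partner figure is a reaction energy in electronic energy between the minima at the two ends of the path at B3LYP-D3(BJ)/def2-SVP in the gas phase that comes to -17.6 kcal/mol. The calculation also reports a reaction energy in electronic energy between the separate, relaxed molecules of the two sides at ωB97M-V/def2-TZVP//B3LYP-D3(BJ)/def2-SVP in the gas phase that comes to -34.7 kcal/mol. The blind forecast of -30.0 kcal/mol for the reaction energy in electronic energy between the separate, relaxed molecules of the two sides at ωB97M-V/def2-TZVP//B3LYP-D3(BJ)/def2-SVP in the gas phase was 4.7 kcal/mol too high.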